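`CO[C:8]([CH:2]=[CH2:9])=[CH2:6].O=C1OC[CH:5]=[CH:7]1`

Two bonds have to be made: C9-C7 forms and C6-C5 forms. Nothing is broken outright. I start from the diene `C=CC(=C)OC`, with labels `CO[C:8]([CH:2]=[CH2:9])=[CH2:6]`. Its methoxy group stands on C8. The chain of reacting carbons runs C9, C2, C8, C6, and both ends are methylene carbons. The other molecule is `O=C1C=CCO1`, with labels `O=C1OC[CH:5]=[CH:7]1`. It is a ring of five atoms holding an ester group, and C7 is the carbon next to the carbonyl carbon.

Now I push the bonds. C9-C2 drops to a single bond. C8-C6 drops to a single bond. C2-C8 rises to a double bond. C7-C5 drops to a single bond. That gives `CO[C:8]1=[CH:2][CH2:9][C@H:7]2C(=O)OC[C@H:5]2[CH2:6]1`, a new ring of six carbons joined to the lactone ring along C7-C5. The methoxy group still stands on C8, now at the double bond.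

At the saddle point the reacting atoms C9, C2, C8, C6, C5 and C7 form a ring of six atoms, and its shape is endo. The saddle point and the minima on both sides were optimised at B3LYP-D3(BJ)/def2-SVP in the gas phase. Every other level is a single point on those geometries.

What do I still want to know? How high is the barrier at the geometry's own level? What do the other levels give for the same step? How far does each number stand from the first?

I fix the convention before any energy: unless something else is named, an energy here is an electronic energy at B3LYP-D3(BJ)/def2-SVP in the gas phase, and a barrier is counted from the separated molecules.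

I take the levels one by one, and in the calculation the barrier in electronic energy above the separated molecules in the gas phase, always with the saddle point and the minima on both sides as optimised at B3LYP-D3(BJ)/def2-SVP, comes to 12.1 kcal/mol at B3LYP-D3(BJ)/def2-SVP, 23.3 kcal/mol at B3LYP/def2-SVP, 19.6 kcal/mol at M06-2X/def2-TZVP and 20.2 kcal/mol at ωB97M-V/def2-TZVP.

The reaction energies get their own look. At the geometry's own level I find a reaction energy of -44.4 kcal/mol in electronic energy between the separate, relaxed molecules of the two sides at B3LYP-D3(BJ)/def2-SVP in the gas phase. Next in line is a reaction energy of -36.4 kcal/mol in electronic energy between the separate, relaxed molecules of the two sides at B3LYP/def2-SVP//B3LYP-D3(BJ)/def2-SVP in the gas phase. Then comes a reaction energy of -41.8 kcal/mol in electronic energy between the separate, relaxed molecules of the two sides at M06-2X/def2-TZVP//B3LYP-D3(BJ)/def2-SVP in the gas phase. The fourth level yields a reaction energy of -44.0 kcal/mol in electronic energy between the separate, relaxed molecules of the two sides at ωB97M-V/def2-TZVP//B3LYP-D3(BJ)/def2-SVP in the gas phase.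

Now the shifts of the barrier, same order. To begin, going from B3LYP-D3(BJ)/def2-SVP to B3LYP/def2-SVP//B3LYP-D3(BJ)/def2-SVP, in electronic energy in the gas phase, raises the barrier, counted from the separated molecules, by 11.2 kcal/mol. Next, going from B3LYP-D3(BJ)/def2-SVP to M06-2X/def2-TZVP//B3LYP-D3(BJ)/def2-SVP, in electronic energy in the gas phase, raises the barrier, counted from the separated molecules, by 7.5 kcal/mol. And then going from B3LYP-D3(BJ)/def2-SVP to ωB97M-V/def2-TZVP//B3LYP-D3(BJ)/def2-SVP, in electronic energy in the gas phase, raises the barrier, counted from the separated molecules, by 8.1 kcal/mol.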